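In `CC[CH2:4][C:6](=O)[CH:8]=[N+:9]=[N-:2]>>CC[CH2:4][CH:8]=[C:6]=O.[N:9]#[N:2]`, the bond to be made is C4-C8, and the bonds to be broken are C4-C6 and C8-N9. As drawn, from left to right, this step is a Wolff rearrangement. The reactant, `CC[CH2:4][C:6](=O)[CH:8]=[N+:9]=[N-:2]`, is a diazo ketone: the carbonyl carbon C6 is bonded to oxygen, to C8 and to the methylene carbon C4, which carries an ethyl group. C8 bears one hydrogen and the diazo unit, in which N9 has a formal positive charge and the terminal N2 a formal negative charge. Two molecules stand on the product side. One is the ketene `CC[CH2:4][CH:8]=[C:6]=O`, in which C4, with its ethyl group, has passed from C6 to C8, and C6 has only C8 and oxygen as neighbours. C6-C8 rises to a double bond. The other is dinitrogen, `[N:9]#[N:2]`, made up of N9 and N2, which are joined by a triple bond here and by a double bond in the reactant. Neither product carries a formal charge.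

By reaction energy is meant the difference between the separate, relaxed molecules of the two sides; both levels are run on one set of geometries, from B3LYP-D3(BJ)/def2-SVP; the energies are electronic, in the gas phase. This step's reaction energy reads -24.0 kcal/mol at B3LYP/def2-SVP and -21.7 kcal/mol at B3LYP-D3(BJ)/def2-SVP; the shift is +2.3 kcal/mol. Within the class, over 110 counted steps, the shift has its median at +3.0 kcal/mol; +2.1 kcal/mol to +3.8 kcal/mol holds eight of ten; among those counted, this step lies inside that span. As to a further step of the class, the class's rule gives that step's reaction energy at B3LYP-D3(BJ)/def2-SVP as the one at B3LYP/def2-SVP plus 3.0 kcal/mol, with a margin of 0.9 kcal/mol (how far that span reaches from its median); it is the shift's spread that the margin measures: how near either level comes to the true value is another matter. Worked on this step, -24.0 kcal/mol plus 3.0 kcal/mol makes -21.0 kcal/mol, against -21.7 kcal/mol at B3LYP-D3(BJ)/def2-SVP; the two values lie 0.7 kcal/mol apart, inside the margin. With the geometries unchanged, a better level, ωB97M-V/def2-TZVP, gives this step a reaction energy of -32.6 kcal/mol.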